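`C[CH:4]=[O:6].[H]/N=[CH:2]\[C:8](N)=O`

Which bonds have to be made and broken among C4, O6, C8 and C2? Take the reaction as drawn: `C[CH:4]=[O:6].[H]/N=[CH:2]\[C:8](N)=O>>[H]/N=[CH:2]\[O:6][CH:4](C)[C:8](N)=O`. The steps classed with this one are steps that start from two molecules, taken from a public data set and computed anew; they share one pattern of bonds with it: a carbon-carbon bond forms, a carbon-oxygen bond forms, a carbon-carbon bond breaks and a carbon-oxygen double bond becomes a single bond. Membership goes by the changing bonds and by which of them share an atom, not by what else the molecules bear; the largest member has 10 non-hydrogen atoms.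

What are the two molecules you start from? One is acetaldehyde, `C[CH:4]=[O:6]`: C4 is its carbonyl carbon, carrying a methyl group and a hydrogen, and O6 is the oxygen double-bonded to it. The other, `[H]/N=[CH:2]\[C:8](N)=O`, has two neighbouring carbons. C2 is an imine carbon: it carries a hydrogen and a double bond to a nitrogen that bears a hydrogen of its own. C8 is an amide carbon: it carries an amino group and a carbonyl oxygen. Now the changes, bond by bond. C8-C2 breaks; this is the single bond that joins those two carbons. C4-C8 forms, and O6-C2 forms. C4-O6 drops to a single bond. Where do the reacting atoms meet? At the saddle point C4, O6, C2 and C8 form a ring of four atoms. And what is new in the product, `[H]/N=[CH:2]\[O:6][CH:4](C)[C:8](N)=O`? You find C4 bearing C8 and O6 beside its methyl group and hydrogen, and O6 now links C4 to C2. C2 bears O6 in place of C8, and C8 bears C4 in place of C2.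

Barriers from the separated molecules, in electronic energy, in the gas phase, on geometries optimised at B3LYP-D3(BJ)/def2-SVP. From B3LYP-D3(BJ)/def2-SVP to ωB97M-V/def2-TZVP this step's barrier goes from 72.7 kcal/mol to 77.6 kcal/mol: by +4.9 kcal/mol. Over 73 steps of the class, computed alike, that change has a median of +3.8 kcal/mol; its middle eight tenths run from +2.1 kcal/mol to +5.8 kcal/mol: this step lies inside that span. For a next step of this class computed alike, add the class's median to its barrier at B3LYP-D3(BJ)/def2-SVP and allow 2.0 kcal/mol either way for the barrier at ωB97M-V/def2-TZVP: of the steps counted, eight of ten or more bear that out. If nothing is added, this step's barrier at B3LYP-D3(BJ)/def2-SVP is 4.9 kcal/mol off the one at ωB97M-V/def2-TZVP; the class's median added gives a sum of 76.5 kcal/mol, 1.1 kcal/mol away: within the allowance. This step is itself among the 73 steps counted.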